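What has to happen in `FC(F)(F)[C:4]#[CH:8].C[B:6](Cl)[Cl:5]>>C[B:6](Cl)/[CH:8]=[C:4](/C(F)(F)F)[Cl:5]`, and how high is the barrier to it?

Two bonds have to be made and one broken: C8-B6 and C4-Cl5 form, and B6-Cl5 breaks. As drawn, from left to right, this step is a haloboration of an alkyne, boron and the halogen adding to one side over four centres. Take the alkyne partner first, `[CH:8]#[C:4]C(F)(F)F`. It is a chain of three carbons with the triple bond at its end. C8 is the terminal alkyne carbon and carries one hydrogen. C4 is the inner alkyne carbon and carries the trifluoromethyl group. The other partner, `C[B:6](Cl)[Cl:5]`, is a neutral molecule in which boron, B6, has three neighbours: one methyl group and two chlorine atoms. One of these chlorines bears the label Cl5, and the other bears no label. In the product, `C[B:6](Cl)/[CH:8]=[C:4](\[Cl:5])C(F)(F)F`, C8 and C4 are joined by a double bond. C8 now bears B6 and its hydrogen, and C4 now bears Cl5 and the trifluoromethyl group. B6 now bears C8, the methyl group and the unlabelled chlorine. As drawn, B6 and Cl5 stand cis across the new double bond.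

In this class two molecules meet at the saddle point; level, geometries and harmonic frequencies: B3LYP-D3(BJ)/def2-SVP; ideal gases, 298.15 K, 1 atm each; barriers count from the separated molecules. Three terms lead from the electronic barrier to the free energy of activation: zero-point energy, thermal enthalpy, and minus the temperature times the entropy, each as a change. A correction of +13.0 kcal/mol leads from this step's barrier of 19.7 kcal/mol in electronic energy to 32.7 kcal/mol in free energy. At the saddle point the two partners travel and tumble as one body; the free motion that is lost shows in the entropy term, +12.9 kcal/mol by itself. 87 steps of the class are counted: their median correction is +12.6 kcal/mol, and four of five run from +11.2 kcal/mol to +13.9 kcal/mol; this step's correction lies inside that range. For a further step of the class: its electronic barrier plus 12.6 kcal/mol, margin 1.4 kcal/mol: enough in at least four of five counted steps. Here: 19.7 kcal/mol plus 12.6 kcal/mol makes 32.3 kcal/mol, against 32.7 kcal/mol computed: 0.4 kcal/mol apart, inside the margin.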